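`CSc1ccc([N:8]=[N+:1]=[N-:5])cc1.N#C/[CH:4]=[CH:7]/C#N>>CSc1ccc([N:8]2[N:1]=[N:5][C@H:7](C#N)[C@H:4]2C#N)cc1`

`O=S(=O)(c1ccccc1)[N:8]=[N+:1]=[N-:5].N#C/[CH:4]=[CH:7]/C#N>>N#C[C@@H:4]1[N:8](S(=O)(=O)c2ccccc2)[N:1]=[N:5][C@H:7]1C#N`

Each of the two reactions drawn here, read from left to right, is a 1,3-dipolar cycloaddition of an azide to an alkene.

The single change between the two structures is the group on N8, an atom that takes on a new bond in the reaction. In the 4-(methylthio)phenyl member, N8 is bonded to a carbon of a benzene ring, and the ring carbon para to it carries a sulfur with a methyl group. In the phenylsulfonyl member, N8 is bonded directly to a sulfur that carries two doubly bonded oxygens and a phenyl ring. Apart from that group, the azide is the same chain of three nitrogens in both members: N8 is joined to the middle nitrogen N1, drawn with a positive formal charge, and N1 to the end nitrogen N5, drawn with a negative formal charge. The alkene partner is the same in both members: each of its two carbons, C4 and C7, bears one hydrogen and one cyano group, and the two cyano groups stand trans across the double bond. Two bonds form, N8-C4 and N5-C7, and no connection between atoms is lost; C4-C7 and N8-N1 each drop to a single bond. Each product is a five-membered ring, a triazoline, running N8, N1, N5, C7, C4 and back to N8, with N1 and N5 doubly bonded in the drawing, a cyano group on each of C4 and C7, and the varied group on N8.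

The numbers compared are electronic energies in the gas phase; the geometries come from B3LYP-D3(BJ)/def2-SVP for both levels; the zero of both barriers is the separated molecules; a gap is called only where it is larger than 1.0 kcal/mol. At B3LYP-D3(BJ)/def2-SVP one finds a barrier of 12.6 kcal/mol for the 4-(methylthio)phenyl member and of 14.4 kcal/mol for the phenylsulfonyl member; the 4-(methylthio)phenyl member's is the lower by 1.8 kcal/mol. For the 4-(methylthio)phenyl member the barrier at B3LYP-D3(BJ)/def2-TZVP is 16.2 kcal/mol, for the phenylsulfonyl member it is 19.4 kcal/mol; the gap is 3.2 kcal/mol, and the lower barrier is the 4-(methylthio)phenyl member's. The 4-(methylthio)phenyl member's barrier moves by +3.6 kcal/mol from B3LYP-D3(BJ)/def2-SVP to B3LYP-D3(BJ)/def2-TZVP, the phenylsulfonyl member's by +5.0 kcal/mol; the phenylsulfonyl member's barrier less the 4-(methylthio)phenyl member's makes a gap of +1.8 kcal/mol before the change and of +3.2 kcal/mol after, a move of 1.4 kcal/mol. Taking the counted pairs of the class together, 490 pairs of 505 reactions, barriers move by 4.1 kcal/mol in the median, gaps by 0.5 kcal/mol, each taken without its sign; in eight of ten pairs the gap moves by 1.0 kcal/mol at most; where the gap is called at B3LYP-D3(BJ)/def2-SVP, in 278 pairs, the order holds at B3LYP-D3(BJ)/def2-TZVP in 234, turns in none and is too close to call in 44; this pair is one of those counted. Where a further pair of the class comes in, what the gap is at B3LYP-D3(BJ)/def2-SVP serves as the estimate at B3LYP-D3(BJ)/def2-TZVP, and eight of ten stay within 1.0 kcal/mol of that; a barrier by itself moves by 4.1 kcal/mol in the median, at least twice as far as a gap (0.5 kcal/mol); how true either level is lies outside these numbers. With 1.4 kcal/mol, the move of this pair's gap lies beyond the allowance of 1.0 kcal/mol; the order of the two holds, with the 4-(methylthio)phenyl member the lower at B3LYP-D3(BJ)/def2-SVP as at B3LYP-D3(BJ)/def2-TZVP.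

How often such an estimate holds was counted on some computed cases of the class; for further cases it may hold less often.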